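`FC(F)(F)[C:7]([CH:2]=[CH2:5])=[CH2:8].C/[CH:1]=[CH:4]/C#N`

The two dienes differ in one group: C7 carries a trifluoromethyl group in `[CH2:5]=[CH:2][C:7](=[CH2:8])C(F)(F)F` and a methoxy group in `[CH2:5]=[CH:2][C:7](=[CH2:8])OC`. Everything else is shared, down to the partner, `C/[CH:1]=[CH:4]/C#N`, whose C1 bears the methyl group and whose C4 bears the cyano group. Two bonds form in the step, C5-C4 and C8-C1, and a six-membered ring closes. C2-C7 rises to a double bond, while C5-C2, C7-C8 and C4-C1 each drop to a single bond. C7 belongs to neither new bond. It is the direct neighbour of C8, one end of the diene, and it stands two bonds from C5, the other end. The changed group sits on an atom next to one that acquires a new bond.

Three questions are open. What happens to the barrier when one group replaces the other? How far has each new bond come at the transition state? What charge sits on the reacting carbons?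

The level is ωB97M-V/def2-TZVP//B3LYP-D3(BJ)/def2-SVP in the gas phase and the energies are given in electronic energy, unless something else is named; a barrier is counted from the separated molecules. In the calculation, going from the methoxy member to the trifluoromethyl member lowers the barrier in electronic energy above the separated molecules at ωB97M-V/def2-TZVP//B3LYP-D3(BJ)/def2-SVP in the gas phase by 1.4 kcal/mol, from 22.2 kcal/mol to 20.8 kcal/mol.

The transition state of each member is endo, with the reacting atoms in a ring of six atoms. By bond order is meant the Wiberg bond order in the IAO basis, by charge the IAO charge, at B3LYP-D3(BJ)/def2-SVP. On the position along the path, the transition state is early in both members.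

The changed group stands next to C8. The bond to ask about now is C8-C1. What share of its change has that bond made in each member? The share of its change in bond order that C8-C1 has made at the transition state of the trifluoromethyl member, 40%, is smaller than that at the transition state of the methoxy member, 47%. Turning to the two new bonds within one structure, C8-C1 is further along than C5-C4 at the transition state of the methoxy member.

C5 lies two bonds from C7, and C5-C4 is the bond to look at next, along with the charges on C5 and C1. Here the two members are about the same in the share of its change in bond order that C5-C4 has made, the charge on C5 and the charge on C1, all at the transition state.

That leaves the charges on C8 and C4, the partners of C1 and C5 in the two new bonds. At the atom beside C7, the charge on C8 at the transition state of the trifluoromethyl member, -0.25 e, is more positive than that at the transition state of the methoxy member, -0.30 e. On the carbon that carries the cyano group, the charge on C4 at the transition state of the trifluoromethyl member, -0.18 e, is more positive than that at the transition state of the methoxy member, -0.24 e.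

Both products hold their ring double bond between C7 and C2. For the overall step, the reaction energy in electronic energy between the separate, relaxed molecules of the two sides at ωB97M-V/def2-TZVP//B3LYP-D3(BJ)/def2-SVP in the gas phase for the methoxy member, -46.4 kcal/mol, is higher than that for the trifluoromethyl member, -48.7 kcal/mol. Each member also has a second computed barrier, and the barrier in electronic energy above the separated molecules at B3LYP-D3(BJ)/def2-SVP in the gas phase for the methoxy member, 14.9 kcal/mol, and that for the trifluoromethyl member, 14.2 kcal/mol, are about the same.

Does the charge on C4 go along with the barrier in this pair?

In this pair the lower barrier in electronic energy above the separated molecules at ωB97M-V/def2-TZVP//B3LYP-D3(BJ)/def2-SVP in the gas phase goes with the less negative charge on C4 at the transition state.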